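Start with the bonds: which one do you have to make and which one do you have to break in `C1CC1S[C:4]([O:1][CH2:6][CH:7]=[CH2:8])=[S:9]>>C1CC1S[C:4](=[O:1])[S:9][CH2:8][CH:7]=[CH2:6]`? You make S9-C8 and you break O1-C6. The step drawn here, read from left to right, is a concerted [3,3] rearrangement of an O-allylic thiono compound to the S-allylic thiolo compound. So what are you looking at on the left? C4 is the central carbon, and it bears three atoms: O1 by a single bond, S9 by a double bond, and a second sulfur that carries a three-membered carbon ring. O1 carries the allyl chain through C6, a methylene carbon; C7 is the middle carbon, and C8 is the terminal methylene carbon, double-bonded to C7. What becomes of the two double bonds? In the chain, C7-C8 drops to a single bond and C6-C7 rises to a double bond; at the central carbon, S9-C4 drops to a single bond and C4-O1 rises to a double bond. What is new in the product? You now find the allyl chain attached to S9 through C8, C6 is its open methylene end, and C4 is a carbonyl carbon between two sulfur atoms. Geometries from B3LYP-D3(BJ)/def2-SVP; on them electronic energies in the gas phase, barriers from the reactant at its lowest located minimum. The transition state computed for this step is a boat. 25.7 kcal/mol at B3LYP-D3(BJ)/def2-SVP, 30.8 kcal/mol at ωB97M-V/def2-TZVP: this step's barrier moves by +5.1 kcal/mol between the two. Eight of ten of the 201 steps of its class computed alike show a move between +4.1 kcal/mol and +5.8 kcal/mol, with a median of +5.1 kcal/mol: this step lies inside that span. The rule to carry over to a next step of this class computed alike: barrier at B3LYP-D3(BJ)/def2-SVP plus the class's median gives the barrier at ωB97M-V/def2-TZVP, within 1.0 kcal/mol for eight of ten or more of the steps counted. Left as it stands, this step's 25.7 kcal/mol at B3LYP-D3(BJ)/def2-SVP lies 5.1 kcal/mol from its barrier at ωB97M-V/def2-TZVP; once the median is added the distance is 0.0 kcal/mol (the sum: 30.8 kcal/mol): within the allowance. This step does not belong to the 201 steps counted.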